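The first thought on seeing `COc1ccc(-c2ccc[n:4]c2)cc1.[CH2:1]1[O:6][O:5]1>>COc1ccc(-c2ccc[n+:4]([O-:6])c2)cc1.[CH2:1]=[O:5]` is of the three-membered ring on the left-hand side, which holds two oxygen atoms and one carbon atom, and of the nitrogen atom that ends up bearing one of those oxygens. As drawn, from left to right, this step is an oxidation of a pyridine at nitrogen to its N-oxide by a dioxirane. Here partner A is `COc1ccc(-c2ccc[n:4]c2)cc1`, which bears N4, and partner B is `[CH2:1]1[O:6][O:5]1`, which bears C1, O5 and O6. Partner A has a six-membered pyridine ring joined to a benzene ring that carries a methoxy group. On the product side O6 is bonded to N4, which has a formal positive charge, while O6 has a formal negative charge. C1 and O5 leave as formaldehyde. N4-O6 forms, O6-O5 breaks, O6-C1 breaks, and O5-C1 rises to a double bond.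

The forecaster pictured a single oxygen transfer from the peroxide ring to the nitrogen. The lone pair on N4 would attack O6 along the axis of the weak O6-O5 bond, in the manner of a backside displacement at oxygen. Electron density should then flow into the antibonding combination of the peroxide and lengthen O6-O5. The forecaster judged O6-C1 to be a spectator in the decisive motion. That bond should stretch only slightly beyond its ring value at the saddle point and cleave afterwards. The forecaster reasoned that the products would be far more stable than the reactants, so the transition state should resemble the reactants. Such an early transition state should have a long, weakly formed N4-O6 bond. The forecaster argued that the methoxyphenyl group meta to N4 would raise the nucleophilicity of the nitrogen a little. The forecaster mistook the unsubstituted peroxide, with no alkyl groups to stabilise it or to hinder approach, for the most electrophilic member of its class, though fluorinated dioxiranes are more electrophilic. By the forecaster's reasoning, attack on it should be easy, and the barrier above the encounter complex should be low.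

The setting, unless another is named: electronic energy with zero-point energy, ωB97M-V/def2-TZVP//B3LYP-D3(BJ)/def2-SVP, the gas phase, with a barrier measured from the complex of the two partners. The frontier orbitals are the place to begin. The calculation places the HOMO of partner A at -6.0 eV at B3LYP-D3(BJ)/def2-SVP and the LUMO of partner B at -0.8 eV at B3LYP-D3(BJ)/def2-SVP. The gap from the HOMO of partner A to the LUMO of partner B at B3LYP-D3(BJ)/def2-SVP, 5.2 eV, is smaller than the gap from the HOMO of partner B to the LUMO of partner A at B3LYP-D3(BJ)/def2-SVP, 6.6 eV.

The saddle point on this path has a single imaginary frequency of 440i cm-1. Its height comes out as a 23.9 kcal/mol barrier at ωB97M-V/def2-TZVP//B3LYP-D3(BJ)/def2-SVP in the gas phase, in electronic energy with zero-point energy, above the complex of the two partners. The blind forecast of 12.0 kcal/mol for the barrier in electronic energy with zero-point energy above the complex of the two partners at ωB97M-V/def2-TZVP//B3LYP-D3(BJ)/def2-SVP in the gas phase was 11.9 kcal/mol too low. For the step as a whole, the calculation arrives at a -31.6 kcal/mol reaction energy at ωB97M-V/def2-TZVP//B3LYP-D3(BJ)/def2-SVP in the gas phase, in electronic energy with zero-point energy, between the minima at the two ends of the path.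

Geometry comes next, starting with the bond being made. The path finishes with N4-O6 at 1.28 Å at the product end of the path and passes through N4-O6 at 1.78 Å at the transition state. The forecast of 2.05 Å for N4-O6 was 0.27 Å too long. Within the ring, the oxygen-oxygen bond runs from O6-O5 at 1.49 Å at the reactant end of the path to O6-O5 at 1.95 Å at the transition state. The carbon-oxygen bond to the transferred oxygen runs from O6-C1 at 1.38 Å at the reactant end of the path to O6-C1 at 1.45 Å at the transition state. The forecast of 1.47 Å for O6-C1 was 0.02 Å too long, which counts as a hit. The motion across the saddle point involves all three bonds. Of the stretching of the three forming and breaking bonds in the imaginary mode, N4-O6 makes up 49%. Of the stretching of the three forming and breaking bonds in the imaginary mode, O6-O5 makes up 40%.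

By bond order is meant the Wiberg bond order in the IAO basis, by charge the IAO charge, at B3LYP-D3(BJ)/def2-SVP. The electronic structure at the saddle point can now be read bond by bond. The optimised structure has N4-O6 with a bond order of 0.51 at the transition state, O6-O5 with a bond order of 0.44 and O6-C1 with a bond order of 0.84. The remaining carbon-oxygen bond appears as O5-C1 with a bond order of 1.19. The nitrogen atom carries N4 with a charge of -0.29 e at the reactant end of the path and then N4 with a charge of 0.00 e at the transition state. The oxygen that stays on carbon carries O5 with a charge of -0.23 e at the reactant end of the path and then O5 with a charge of -0.49 e at the transition state.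

How far has each bond come? N4-O6 has made 41% of its change in bond order. O6-O5 has made 56% of its change in bond order. O6-C1 has made 13% of its change in bond order. In sequence, along the path O6-C1 lags behind O6-O5, and along the path the bonds change in one stage. The structure has a synchronicity of 0.68 at the transition state. The three forming and breaking bonds have made 37% of their change in bond order on average at the transition state. The blind forecast that the transition state would be early holds: the transition state is early.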